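Look at this step with me: `COc1c(ccc(-c2noc3[C@@H]([N:3](Cc4ccc(cc4)F)CCC[CH2:8][Br:5])CCCc23)c1)-n1cnc(c1)C>>C1C[C@@H](c2onc(c2C1)-c1cc(OC)c(-n2cc(C)nc2)cc1)[N+:3]1([CH2:8]CCC1)Cc1ccc(cc1)F.[Br-:5]`. The forecaster reasoned from these structures that a neutral molecule would become a separated ion pair. The step is a displacement of bromide by an amine of the same chain, which closes a ring.

What would that cost? The forecaster argued that in the gas phase nothing would stabilize the developing charges, and it expected a penalty in the barrier. Which factors would pull the other way? The forecaster reasoned that a good leaving group and an unhindered primary carbon should ease the barrier. It thought the tether would remove the cost of positioning the reacting atoms. The departing bromide should stay near the developing ammonium centre, and nearby aromatic groups might offer some stabilization. Against that, the forecaster expected a bent approach at the carbon to cost something, and it expected the nitrogen to pay a price on becoming quaternary. It assumed the benzyl group would slightly reduce the nucleophilicity of the nitrogen.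

What should the transition state look like, then? The forecaster reasoned that C8-Br5 would have to stretch beyond its normal length before N3-C8 had gained enough strength to compensate. It pictured C8-Br5 as showing substantial ionization, and it pictured N3-C8 as unfinished but well developed. The forecaster concluded with one figure for the barrier and one length for each of these two bonds.

Now you can turn to the calculation. Energies and coordinates come from OrbMol v2 (a neural network potential). Gas-phase electronic energy is meant, measured from the minimum on the reactant side.

How high is the climb? The calculation finds a barrier of 29.9 kcal/mol. The blind forecast of 24.0 kcal/mol for the barrier proved 5.9 kcal/mol too low. For the step as a whole you have a reaction energy that comes to 2.1 kcal/mol from one end of the path to the other, the products staying together as an ion pair. The path began from a single starting conformer.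

How far have the two bonds come at the saddle point? The bond orders are of Wiberg's kind, by GFN2-xTB. The computed structure has a C8-Br5 bond order of 0.53 in the transition state and an N3-C8 bond order of 0.34.

What about the length of the breaking bond? You can set C8-Br5 at 1.95 Å at the path's start beside C8-Br5 measuring 2.53 Å in the transition state. The forecast of 2.60 Å for C8-Br5 was 0.07 Å too long.

And the bond that forms? The computed geometries have an N3-C8 separation of 1.53 Å at the path's product end and N3-C8 at 2.01 Å at the saddle point. The forecast of 2.08 Å for N3-C8 ended up 0.07 Å too long. The potential approximates ωB97M-V in def2-TZVPD. The uphill reaction energy belongs to the gas phase. A polar solvent stabilises the ammonium and bromide ions, and there such a ring closure runs downhill.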